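`COC[N+:6](=[CH2:7])[C-:4](C)/[CH:3]=[C:5](/C)[CH3:1]`

Let us begin with what stands on the reacting atoms. N6 carries a methoxymethyl group, a double bond to the methylene carbon C7, and a single bond to C4. C4 bears a methyl group and the formal negative charge, and N6 bears the formal positive charge. C3 links C4 to C5, and C5 holds two methyl groups, one of which is C1, the carbon that carries H1. Let us write the whole step on the board: `COC[N+:6](=[CH2:7])[C-:4](C)/[CH:3]=[C:5](/C)[CH3:1]>>COC[N:6]([CH3:7])/[C:4](C)=[CH:3]\[C:5](C)=[CH2:1]`.

Reading the two sides against each other, H1-C1 breaks and H1-C7 forms. C1-C5 and C3-C4 each rise to a double bond, while C5-C3 and N6-C7 each drop to a single bond. The step drawn here, read from left to right, is a [1,6] shift of hydrogen from a methyl group, cis to the dipole on the far carbon of the vinyl group, to the methylene end of a vinyl azomethine ylide, giving an N-methyl-1-aminodiene.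

How high is the barrier to this shift? And when we say "the barrier", which number do we mean, given that one saddle point can be quoted in several ways? We need a convention on the board: unless something else is named, barriers are counted from the reactant at its lowest located minimum and given in electronic energy, in the gas phase, at ωB97M-V/def2-TZVP//B3LYP-D3(BJ)/def2-SVP. On that convention, the step has a barrier that comes to 7.8 kcal/mol in electronic energy above the reactant at its lowest located minimum at ωB97M-V/def2-TZVP//B3LYP-D3(BJ)/def2-SVP in the gas phase.

Now we stay at this saddle point and change the kind of energy. Zero-point energy comes next, with a barrier that comes to 6.1 kcal/mol in electronic energy with zero-point energy above the reactant at its lowest located minimum at ωB97M-V/def2-TZVP//B3LYP-D3(BJ)/def2-SVP in the gas phase. Enthalpy brings a barrier that comes to 5.3 kcal/mol in enthalpy above the reactant at its lowest located minimum at ωB97M-V/def2-TZVP//B3LYP-D3(BJ)/def2-SVP in the gas phase. Free energy brings a barrier that comes to 7.0 kcal/mol in free energy (harmonic, 1 atm) above the reactant at its lowest located minimum at ωB97M-V/def2-TZVP//B3LYP-D3(BJ)/def2-SVP in the gas phase. A new treatment of the low modes brings a barrier that comes to 6.8 kcal/mol in free energy (low modes after Grimme, 1 atm) above the reactant at its lowest located minimum at ωB97M-V/def2-TZVP//B3LYP-D3(BJ)/def2-SVP in the gas phase.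

A standard state is the reference concentration at which each dissolved species is counted when its free energy is quoted. With the harmonic treatment, the other standard state brings a barrier that comes to 7.0 kcal/mol in free energy (harmonic, 1 M) above the reactant at its lowest located minimum at ωB97M-V/def2-TZVP//B3LYP-D3(BJ)/def2-SVP in the gas phase. With the low modes after Grimme, it brings a barrier that comes to 6.8 kcal/mol in free energy (low modes after Grimme, 1 M) above the reactant at its lowest located minimum at ωB97M-V/def2-TZVP//B3LYP-D3(BJ)/def2-SVP in the gas phase.

What happens when we hold the geometries and change the level of theory? One set of structures, the saddle point and the minima on both sides as optimised at B3LYP-D3(BJ)/def2-SVP, gives a barrier in electronic energy above the reactant at its lowest located minimum in the gas phase of 4.9 kcal/mol at B3LYP-D3(BJ)/def2-SVP, 8.1 kcal/mol at M06-2X/6-311+G(d,p), 6.2 kcal/mol at M06-2X/6-31G(d), 5.6 kcal/mol at PBE0-D3(BJ)/def2-TZVP and 7.8 kcal/mol at ωB97M-V/def2-TZVP. We can take these one at a time against the level of the geometries. With B3LYP-D3(BJ)/def2-SVP as the reference, M06-2X/6-31G(d)//B3LYP-D3(BJ)/def2-SVP gives a barrier, counted from the reactant at its lowest located minimum, that is 1.3 kcal/mol higher, in electronic energy in the gas phase. Then, with B3LYP-D3(BJ)/def2-SVP as the reference, M06-2X/6-311+G(d,p)//B3LYP-D3(BJ)/def2-SVP gives a barrier, counted from the reactant at its lowest located minimum, that is 3.2 kcal/mol higher, in electronic energy in the gas phase. Last, with B3LYP-D3(BJ)/def2-SVP as the reference, PBE0-D3(BJ)/def2-TZVP//B3LYP-D3(BJ)/def2-SVP moves the barrier, counted from the reactant at its lowest located minimum, by no more than 0.7 kcal/mol, in electronic energy in the gas phase: the two values count as about the same.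

The medium comes at the end of our list. The barrier, counted from the reactant at its lowest located minimum, moves by 0.2 kcal/mol on the way from the gas phase into a conductor-like polarizable continuum model of acetonitrile, at B3LYP-D3(BJ)/def2-SVP, in electronic energy: the two values count as about the same. Next, the barrier, counted from the reactant at its lowest located minimum, moves by 0.2 kcal/mol on the way from the gas phase into the SMD (solvation model based on density) continuum model of acetonitrile, at B3LYP-D3(BJ)/def2-SVP, in electronic energy: the two values count as about the same. Turning to the other solvent, the barrier, counted from the reactant at its lowest located minimum, moves by 0.1 kcal/mol on the way from the gas phase into a conductor-like polarizable continuum model of toluene, at B3LYP-D3(BJ)/def2-SVP, in electronic energy: the two values count as about the same. Then, the barrier, counted from the reactant at its lowest located minimum, moves by 0.1 kcal/mol on the way from the gas phase into the SMD (solvation model based on density) continuum model of toluene, at B3LYP-D3(BJ)/def2-SVP, in electronic energy: the two values count as about the same.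

Where does the step lead? The path closes with a reaction energy that comes to -25.7 kcal/mol in electronic energy between the minima at the two ends of the path at B3LYP-D3(BJ)/def2-SVP in the gas phase. The step ends with a reaction energy that comes to -31.1 kcal/mol in electronic energy between the minima at the two ends of the path at ωB97M-V/def2-TZVP//B3LYP-D3(BJ)/def2-SVP in the gas phase.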